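`COc1cc2c(cc1OC)[C@H]([CH2:5][C:6](=[O:3])[NH:4][c:2]1ccccc1C)CC2` At the methoxy end of the drawing, two methoxy groups sit on adjacent carbons of a benzene ring, and that ring is fused to a five-membered carbocycle. The stereocentre of the carbocycle, a benzylic carbon, carries the methylene C5, and C5 is bonded to the carbonyl carbon C6, which holds O3. From C6 the chain passes to N4, which bears H4 and C2, a carbon of a second benzene ring with a methyl group on the ring carbon next to C2. What happens here is a rotation about the bond from carbon to nitrogen in an N-aryl amide. The axis is C6-N4, with O3 and C5 on its carbon end and H4 and C2 on its nitrogen end. The origin of the structures and energies is a neural network potential, OrbMol v2.

A forecast came first, made with the drawing, the type of step and a note on the start, and no number. The forecaster read the start as the usual secondary amide arrangement, with C2 on the carbonyl side, an aromatic hydrogen in favourable contact with O3, and the aryl group kept away from C5 and the branched bicyclic group beyond it. At the end the aryl group faced C5, and the forecaster judged that form more strained and poorer in its dipole arrangement, though the ortho methyl twisted the ring out of the amide plane and some attraction to the electron-rich dimethoxy ring might ease the penalty. The barrier, in the forecaster's view, came from breaking the donation from nitrogen into the carbonyl. The aryl group competed for that electron pair and weakened the partial double bond, the ring could take up part of the pair once the axis turned, and the ortho methyl slightly destabilised the start, which placed the barrier somewhat under that of a plain secondary amide. At the transition state the forecaster pictured N4 pyramidalising and C6-N4 stretching as its double-bond character went.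

The calculation then followed the step from the starting form across the saddle point to the final form. Barriers count from the starting minimum, as gas-phase electronic energy, where nothing else is named. The path carries a 17.9 kcal/mol barrier in electronic energy. The barrier rests on a single initial conformer. The forecast of 16.5 kcal/mol for the barrier in electronic energy lay 1.4 kcal/mol too low. The end lies 1.2 kcal/mol above the start in electronic energy. The guess for the end minus the start in electronic energy, 3.0 kcal/mol, lay 1.8 kcal/mol too high. The final form returns over a return barrier of 16.7 kcal/mol in electronic energy. Thermal corrections give a free energy barrier of 16.8 kcal/mol at 298 K and one atmosphere (Grimme's treatment of low modes). The free energy of the step at 298 K comes to 1.4 kcal/mol.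

The geometry gives the motion itself. C2 and H4 trade places: C2 is on the side of O3 in the starting form, H4 in the final form. In the starting form the torsion angle O3-C6-N4-H4 is about 175°, at the top of the barrier 70°, in the final form about 10°. In the starting form the torsion angle O3-C6-N4-C2 is about 10°, at the top of the barrier -70°, in the final form about 175°. At the top of the barrier both groups on N4 lean toward O3, one on each face of the carbonyl plane. The group joined through N4-C2 turns as well. In the starting form C6-N4 is 1.37 Å, at the top of the barrier 1.44 Å, in the final form 1.37 Å. For the axis at the saddle point the forecast stood at 1.43 Å, 0.01 Å too short. The sum of the three bond angles at N4 reads about 345° at the top of the barrier, against 358° in the starting form and 359° in the final form. Just one of the two paths over the top was followed. C6-O3 is 1.22 Å in the starting form, 1.20 Å at the top of the barrier and 1.22 Å in the final form. C6-C5 is 1.52 Å in the starting form, 1.51 Å at the top of the barrier and 1.51 Å in the final form. OrbMol v2 was trained to match ωB97M-V with def2-TZVPD.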